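What happens, bond by bond, along the path of the step `CN(C)C(=O)[CH2:7][CH2:1][O:5][C:9](C)=[O:2]>>C[C:9]([OH:2])=[O:5].CN(C)C(=O)[CH:7]=[CH2:1]`, and how high is its barrier?

C7 carries the dimethylamide group and the hydrogen H7, and it is joined to C1, a methylene carbon. C1 bears O5, which is bonded to C9, and C9 carries a methyl group and the carbonyl oxygen O2. As drawn, H7-O2 forms, while H7-C7 and C1-O5 break. C7-C1 rises to a double bond, O5-C9 rises to a double bond and C9-O2 drops to a single bond. The reacting atoms form a ring of six atoms at the transition state.

As drawn, from left to right, this step is an ester pyrolysis (syn elimination of an acid from a carboxylic or carbonic ester).

The forecaster reasoned that six electrons would shift around this ring in a single reorganization with one transition state. The forecaster argued that the dimethylamide group would stabilize negative charge developing on C7. It concluded that H7-C7 would break ahead of C1-O5. The forecaster thought that the strength of the carbon-oxygen bond would delay its rupture. It also reasoned that conjugation developing between the new double bond and the amide carbonyl would lower the barrier below that of a simple alkyl acetate. A central transition state should result, with bond breaking and bond making both substantially advanced. The whole step should run as a single concerted stage.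

For the energies along the path, barriers are counted from the minimum at the reactant end of the path; unless something else is named they are given in electronic energy, in the gas phase, at B3LYP-D3(BJ)/def2-SVP. The charges are IAO charges and the bond orders are of Wiberg's kind, in the IAO basis.

The bonds to watch are H7-O2, H7-C7 and C1-O5: at 3% of the stretch of the path in which the bonds change the electronic energy at B3LYP-D3(BJ)/def2-SVP in the gas phase is 13.1 kcal/mol above the minimum at the reactant end of the path, with H7-O2 at 1.78 Å (bond order 0.05), H7-C7 at 1.10 Å (0.85), C1-O5 at 1.51 Å (0.88).

Where does the transition state lie?

The transition state lies at 38% of the stretch of the path in which the bonds change. Look again at H7 and O5: at 38% of the stretch of the path in which the bonds change the electronic energy at B3LYP-D3(BJ)/def2-SVP in the gas phase is 40.8 kcal/mol above the minimum at the reactant end of the path, with H7-O2 at 1.16 Å (bond order 0.49), H7-C7 at 1.47 Å (0.34), C1-O5 at 1.79 Å (0.52). The blind forecast that the transition state would be central holds: judged by how far the bond changes have come at the transition state, 55% on average (under 40% early, over 60% late), the transition state is central; the per cent of the stretch says where it lies on the way, which is another measure.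

How do H7-C7 and C1-O5 compare in the course of their changes?

H7-C7 reaches half of its change at 34% of the stretch of the path in which the bonds change, and C1-O5 reaches half of its change at 41% of that stretch. H7-C7 is further along than C1-O5 at the transition state. As to the sequence, the blind forecast that H7-C7 would change before C1-O5 along the path has the numbers leaning in its favor: they put H7-C7 ahead, though not by enough on every measure for a firm call. The forecast that the path would run in one stage holds: the path has a single stage.

How high is the barrier?

The calculation gives a 44.3 kcal/mol barrier in electronic energy above the minimum at the reactant end of the path at ωB97M-V/def2-TZVP//B3LYP-D3(BJ)/def2-SVP in the gas phase. The path itself has a 40.8 kcal/mol barrier in electronic energy above the minimum at the reactant end of the path at B3LYP-D3(BJ)/def2-SVP in the gas phase. The blind forecast of 42.0 kcal/mol for the barrier in electronic energy above the minimum at the reactant end of the path at B3LYP-D3(BJ)/def2-SVP in the gas phase came out 1.2 kcal/mol too high, which counts as a hit.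

Last, the point at 38% of the stretch of the path in which the bonds change is not the path's end: its energy stands 29.3 kcal/mol above the minimum at the product end of the path. The step carries a reaction energy of 11.5 kcal/mol in electronic energy between the minima at the two ends of the path at B3LYP-D3(BJ)/def2-SVP in the gas phase.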